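`[cH:2]1cc(Cl)c[c:3]([c:5]1-[c:10]1[n:9](-[c:7]2[cH:11]c(OC)c(OC)c(c2)OC)c(=S)s[cH:1]1)[Cl:8]`

The part that moves is the single bond C10-C5, the axis joining a five-membered ring to a six-membered ring in this molecule: `[cH:2]1cc(Cl)c[c:3]([c:5]1-[c:10]1[n:9](-[c:7]2[cH:11]c(OC)c(OC)c(c2)OC)c(=S)s[cH:1]1)[Cl:8]`. Both energies and geometries come from a neural network potential, OrbMol v2. The five-membered ring runs from N9 through C10 and C1 to a ring sulfur, then to a carbon bearing an exocyclic sulfur and bonded back to N9. The six-membered ring on C5 is a benzene ring with chlorine on C3 and a second chlorine on the carbon opposite C5. A third ring hangs from N9 through C7, a benzene ring with three methoxy groups on adjacent carbons, the middle one opposite C7. The step is a turn around the bond that joins two aromatic rings, by way of the flat form. Next to the axis, C1 bears a hydrogen, N9 bears an aryl ring, C2 bears a hydrogen and C3 bears a chlorine.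

The drawing leaves several matters open. Which flanking atoms pair off at the top, given that the chlorine and the ring on N9 each need room? Which contacts tighten there, and to what distance? Does the axis stretch, or the angle at C5 open? Does the ring on N9 hold still while the axis turns? What does the passage cost in energy, and do the two ends differ?

The geometry comes first. At the outset the twist about C10-C5 is about 75°, at the top 0°, at the finish about 75°. At the top N9 faces C2 and C1 faces C3, and the torsion N9-C10-C5-C3 is 180° at the top. Where N9 passes C2, C7···H2 closes to 2.13 Å at the top. On the edge where C1 faces C3, the closest contact at the top is H1···Cl8 at 2.29 Å. The potential mimics ωB97M-V in def2-TZVPD. The axis and the angle beside it read as follows. C10-C5 is 1.48 Å at the outset, 1.49 Å at the top and 1.48 Å at the finish. At the outset the angle C10-C5-C3 is 122°, at the top 124°, at the finish 122°. C7-N9 turns as well on the way.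

The energies complete the account. Gas-phase electronic energy is meant, counted from the first minimum. The passage runs over a saddle point 11.2 kcal/mol above the start. The path was followed from one initial conformer. End minus start is 0.0 kcal/mol, too little to call one the lower. The passage with N9 facing C3 was not computed.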